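Which bonds have to be made and broken in `C[c:6]1[n:1][cH:7][cH:3][n:2][n:9]1.N#CC[CH:11]=[CH2:10]>>C[C@:6]12[N:1]=[CH:7][C@H:3]([N:2]=[N:9]1)[CH2:10][C@@H:11]2CC#N`, and how far apart do the two barriers of its one saddle point stand? The step drawn here, read from left to right, is a Diels-Alder reaction of an azine with an alkene.

Two bonds have to be made, C6-C11 and C3-C10; no bond has to be broken outright, and seven further bonds change their order. The azine is a six-membered ring of C6, N1, C7, C3, N2 and N9, three of these atoms being nitrogen. N2 and N9 are neighbours, and N1 stands apart from them, between C6 and C7. C6 lies between N1 and N9 and bears a methyl group, with no hydrogen on it. C3 and C7 are neighbours, and each bears one hydrogen. C6 and C3 stand opposite each other across the ring, so these two ring atoms are the ones that receive the alkene.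

The alkene has two reacting carbons. C10 is its methylene end, with two hydrogens. C11 bears one hydrogen and a cyanomethyl group, a methylene carbon that carries the cyano group, and that group stays outside the bonds that change. The new bonds join the substituted alkene carbon C11 to the methyl-bearing C6, and the methylene end C10 to C3. C11-C10 drops to a single bond. In the ring, C6-N9, N2-C3, C6-N1 and C7-C3 each drop to a single bond, while N9-N2 and N1-C7 each rise to a double bond.

The product is a bicycle with C6 and C3 as its bridgeheads, joined by three bridges of two atoms each: N1 and C7, N9 and N2, C11 and C10. C6 now bears the methyl group and three ring bonds, to N1, N9 and C11; C3 bears its hydrogen and three ring bonds, to C7, N2 and C10.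

In this class two molecules meet at the saddle point; level, geometries and harmonic frequencies: B3LYP-D3(BJ)/def2-SVP; ideal gases, 298.15 K, 1 atm each; barriers count from the separated molecules. A Gibbs free energy of activation adds to the electronic barrier the changes in zero-point energy, thermal enthalpy and, times minus the temperature, entropy. A correction of +15.5 kcal/mol leads from 17.6 kcal/mol in electronic energy to 33.1 kcal/mol in free energy. Two molecules become one unit at the saddle point, so free motion turns into vibration: the entropy term alone comes to +14.6 kcal/mol. 223 reactions of the class are counted: their median correction is +16.0 kcal/mol, and four of five run from +15.1 kcal/mol to +17.0 kcal/mol; here it lies inside that range. A margin of 1.0 kcal/mol around the electronic barrier plus 16.0 kcal/mol took in at least four in five of these reactions: keep it for a further reaction. Here: 17.6 kcal/mol plus 16.0 kcal/mol makes 33.6 kcal/mol, against 33.1 kcal/mol computed: 0.5 kcal/mol apart, inside the margin.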